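In `CCO[C:5]1=[C:9](C(=O)OC)[C@H:3]2O[C@@H:6]1[CH:2]=[CH:1]2>>CCO[C:5]#[C:9]C(=O)OC.o1[cH:3][cH:1][cH:2][cH:6]1`, the two bonds that have to be broken are C3-C9 and C6-C5, and no bond has to be made between atoms that stand apart in the reactant. As drawn, from left to right, this step is a retro-Diels-Alder loss of an alkyne from a 7-oxanorbornadiene to a furan.

The reactant is a bicycle. A six-membered carbocycle runs through C3, C9, C5, C6, C2 and C1, and one oxygen bridges the two bridgeheads, C3 and C6. That oxygen closes two five-membered rings, one through C9 and C5, the other through C1 and C2. The carbocycle holds two carbon-carbon double bonds, C5-C9 and C1-C2. Each bridgehead bears one hydrogen, as do C1 and C2, and these two carbons carry no other group. The substituents both stand on the C5-C9 double bond: C5 bears an ethoxy group, and C9 bears a methyl ester group, attached through its carbonyl carbon. The two bonds that break tie this substituted pair of carbons to the bridgeheads: C3-C9 joins one bridgehead to the ester-bearing carbon, and C6-C5 joins the other to the ethoxy-bearing carbon. Four further bonds change. C5-C9 rises to a triple bond. C3-C1 rises to a double bond, C2-C6 rises to a double bond, and C1-C2 drops to a single bond. The two fragments that separate are an alkyne, whose two carbons bear the ethoxy and ester groups and no hydrogen, and furan, whose oxygen stands between C3 and C6, the carbon-oxygen bonds of the bridge remaining in place.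

On geometries from B3LYP-D3(BJ)/def2-SVP throughout: electronic energies in the gas phase, with barriers from the reactant at its lowest located minimum. +4.2 kcal/mol: by so much this step's barrier moves from M06-2X/def2-TZVP, 43.5 kcal/mol, to ωB97M-V/def2-TZVP, 47.7 kcal/mol. Among the 153 steps of its class computed alike the median move is +3.8 kcal/mol; between +3.4 kcal/mol and +4.3 kcal/mol lie eight of ten: this step lies inside that span. Add the class's median to a barrier at M06-2X/def2-TZVP: in eight of ten or more of these steps the sum lay within 0.5 kcal/mol of the barrier at ωB97M-V/def2-TZVP; on a next step of the class allow for as much. For this step the sum is 47.3 kcal/mol and the barrier at ωB97M-V/def2-TZVP 47.7 kcal/mol: 0.4 kcal/mol apart, within the allowance.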